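`CC(C)C(N)(O)[C:9](O)=[O:2].[H][H]`

Exam question: how high is the barrier when dihydrogen adds across the carbon-oxygen double bond of this carboxylic acid, and what margin belongs to a further step of its class?

The ring of atoms in which the bonds change holds four atoms at the saddle point, C9, O2, Ha and Hb, of the step `CC(C)C(N)(O)[C:9](O)=[O:2].[H][H]>>CC(C)C(N)(O)[CH:9](O)[OH:2]`. What changes in this step is this: a carbon-hydrogen bond forms, a hydrogen-oxygen bond forms, a hydrogen-hydrogen bond breaks and a carbon-oxygen double bond becomes a single bond; the class of this step holds steps that start from two molecules, taken from a public data set and computed anew, that share one pattern of such changes with it. For the class it counts which bonds change and which of them share an atom, nothing else in the molecules; no member has more than 9 non-hydrogen atoms.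

One reactant is a carboxylic acid. Its carboxyl carbon, C9, bears a hydroxy group, a double bond to O2 and a single bond to a neighbouring carbon, and no hydrogen. That neighbouring carbon carries an amino group, a hydroxy group and an isopropyl group, and it bears no hydrogen either. The other reactant is dihydrogen, in which Ha and Hb are joined by one single bond. No atom of either molecule carries a formal charge as drawn. Ha-Hb breaks. The new bond C9-Hb forms at the carbon end of the double bond, and the new bond O2-Ha forms at its oxygen end. C9-O2 drops to a single bond. The product is a geminal diol: C9 now bears two hydroxy groups, Hb and the neighbouring carbon, and O2 bears Ha.

In this class two molecules meet at the saddle point; level, geometries and harmonic frequencies: B3LYP-D3(BJ)/def2-SVP, gas phase; both barriers count from the separated molecules. The zero-point energy is the vibrational energy left at absolute zero; the saddle point's share less the starting point's is added to the electronic barrier. A correction of +1.7 kcal/mol leads from this step's barrier of 66.6 kcal/mol in electronic energy to 68.3 kcal/mol with zero-point energy. Four in five of 44 counted steps of the class show a correction from +1.1 kcal/mol to +3.0 kcal/mol, median +1.8 kcal/mol; this step's correction lies inside that range. On a further step of the class add 1.8 kcal/mol to the electronic barrier and keep a margin of 1.2 kcal/mol: that held in at least four of five counted steps. Here: 66.6 kcal/mol plus 1.8 kcal/mol makes 68.4 kcal/mol, against 68.3 kcal/mol computed: 0.1 kcal/mol apart, inside the margin.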